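The question is how far along its path the saddle point of this step lies, and where that places the step among the steps of its class.

The groups at the reacting atoms can be read off the structures as drawn. One partner, `Cl[C:4]#[N+:2][O-:5]`, has C4, N2 and O5 in a line of bonded atoms, with a triple bond between C4 and N2 and a single bond between N2 and O5. C4 bears a chlorine atom, its only substituent. N2 carries the formal positive charge and O5 the formal negative charge, and O5 is an end atom, bonded to N2 alone. The other partner, `CCN(C)[C:6]#[N:1]`, has a triple bond between C6 and N1. N1 is an end atom and bears no group. C6 bears an amino nitrogen, and that nitrogen carries one ethyl group and one methyl group. None of the five reacting atoms carries a hydrogen.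

The whole reaction as drawn is `Cl[C:4]#[N+:2][O-:5].CCN(C)[C:6]#[N:1]>>CCN(C)[c:6]1[o:5][n:2][c:4](Cl)[n:1]1`.

The step drawn here, read from left to right, is a 1,3-dipolar cycloaddition of a nitrile oxide to a nitrile.

Now the atoms can be followed from left to right. Two bonds form: C4-N1 and O5-C6. Each new bond joins one partner to the other. The carbon that bears chlorine bonds to the end nitrogen of the nitrile, and the oxygen bonds to the carbon that bears the amino group. The atoms then run round a closed ring in the order C6, O5, N2, C4, N1 and back to C6. Nothing leaves: every atom of both reactants is found in the product, `CCN(C)[c:6]1[o:5][n:2][c:4](Cl)[n:1]1`, and no bond is broken outright. C4-N2 and N1-C6, drawn as triple bonds in the reactants, remain as bonds of that ring. N2-O5 also remains in the ring, between the same two atoms. Chlorine stays on C4, and the amino group with its ethyl and methyl groups stays on C6. The formal charges on N2 and O5 are gone in the product, which is drawn with none. At the saddle point the reacting atoms C4, N2, O5, C6 and N1 form a ring of five atoms. How far have C4-N1 and O5-C6 come at that point, and how does the answer stand beside the reaction energy?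

Counted from the complex of the two partners, the energies are electronic, at B3LYP-D3(BJ)/def2-SVP in the gas phase; how far a bond has come is measured by the share made of its change in Wiberg bond order from end to end of the path. The step has a barrier of 12.6 kcal/mol and a reaction energy of -66.5 kcal/mol. The saddle point in numbers: C4-N1 2.05 Å (bond order 0.28) and O5-C6 2.49 Å (bond order 0.14). There the two forming bonds have come 17% of their way on the mean; in its class, 59 steps computed alike, the median is 21% and eight of ten lie between 19% and 23%: this step lies under the lower end of that span. Halved at the median of their reaction energies, -52.5 kcal/mol, these steps show a median of 20% at the saddle points of the more downhill half and of 22% in the other half: in this class the bonds have come less far at the saddle points of the more downhill steps; this step is of the more downhill half. Three classes computed alike, in the order of their median reaction energies, each with that median and with the median of how far the bonds have come at its saddle points: this step's class, 59 steps: -52.5 kcal/mol, 21%; a 1,3-dipolar cycloaddition of a nitrone to a nitrile, 57 steps: -16.6 kcal/mol, 40%; a [2+2] cycloreversion of a cyclobutanone to a ketene and an alkene, 35 steps: +22.7 kcal/mol, 52%. Within 2 points of the median of this step's class: there lie eight of ten or more of its steps, and so much a next step of the class has to allow for; less far the more downhill that next step is.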